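Bonds to make and break, by label, in `[H]/N=C(/C)N(C)[C:8](O)=[O:4].[H][H]>>[H]/N=C(/C)N(C)[CH:8](O)[OH:4]`: C8-Ha, O4-Hb, Hb-Ha. In this step a carbon-hydrogen bond forms, a hydrogen-oxygen bond forms, a hydrogen-hydrogen bond breaks and a carbon-oxygen double bond becomes a single bond; the steps of its class, steps that start from two molecules, taken from a public data set and computed anew, all share this pattern of bonds between the same elements. The sorting looks at the changing bonds and at which of them share an atom, at nothing beyond in the molecules; the members hold up to 9 non-hydrogen atoms.

One partner is `[H]/N=C(/C)N(C)[C:8](=[O:4])O`; the other is the hydrogen molecule `[H][H]`, nothing but Hb and Ha joined to each other. In the organic partner the reacting carbon C8 carries three substituents: O4 by a double bond, a hydroxyl group by a single bond, and a nitrogen. That nitrogen bears a methyl group and a carbon that holds a second methyl group and a double bond to a nitrogen carrying one hydrogen. O4 has no neighbour beyond C8. Ha goes to C8 and Hb goes to O4, Hb-Ha is lost, and C8-O4 drops to a single bond. At the saddle point C8, O4, Hb and Ha form a ring of four atoms. New in the product `[H]/N=C(/C)N(C)[CH:8](O)[OH:4]`: C8 now bears Ha and two hydroxyl groups beside its nitrogen, and O4 is one of those hydroxyl oxygens, holding Hb.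

Both barriers are electronic energies in the gas phase, counted from the separated molecules, on geometries from B3LYP-D3(BJ)/def2-SVP. 67.8 kcal/mol at B3LYP-D3(BJ)/def2-SVP, 68.9 kcal/mol at ωB97M-V/def2-TZVP: this step's barrier moves by +1.1 kcal/mol between the two. The 44 steps of its class computed alike show +2.1 kcal/mol in the median for that change, eight of ten between +0.9 kcal/mol and +3.1 kcal/mol: this step lies inside that span. For a next step of this class computed alike, add the class's median to its barrier at B3LYP-D3(BJ)/def2-SVP and allow 1.2 kcal/mol either way for the barrier at ωB97M-V/def2-TZVP: of the steps counted, eight of ten or more bear that out. Taken as it is, this step's barrier at B3LYP-D3(BJ)/def2-SVP misses the one at ωB97M-V/def2-TZVP by 1.1 kcal/mol; the class's median added gives a sum of 69.9 kcal/mol, 1.0 kcal/mol away: within the allowance. This step is itself among the 44 steps counted.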